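Take a look at the starting molecule, `c1coc(/[C:11]([CH:6]=[CH2:7])=[CH:4]/[CH:1]=[CH:5]\[CH3:8])n1`, and read it from its ends inward. At one end you find C8, a methyl group sitting on C5. C5 is doubly bonded to C1, C1 is singly bonded to C4, and C4 is doubly bonded to C11. C11 carries two groups: an oxazole ring, joined through the ring carbon between oxygen and nitrogen, and a vinyl group whose inner carbon is C6 and whose terminal methylene is C7.

What moves? In both paths you will follow one hydrogen, H8, which starts on C8. Which carbons can take it up? The structures offer you two.

Here is one path, the one-seven hydrogen shift: `c1coc(/[C:11]([CH:6]=[CH2:7])=[CH:4]/[CH:1]=[CH:5]\[CH3:8])n1>>c1coc([C:11](=[CH:6]/[CH3:7])/[CH:4]=[CH:1]\[CH:5]=[CH2:8])n1`. H8-C8 breaks and H8-C7 forms. C8-C5, C1-C4 and C11-C6 each rise to a double bond, while C5-C1, C4-C11 and C6-C7 each drop to a single bond.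

Here is the other path, the one-five hydrogen shift: `C=C/[C:11](c1ncco1)=[CH:4]\[CH:1]=[CH:5]/[CH3:8]>>C=C[C@H:11](c1ncco1)/[CH:4]=[CH:1]\[CH:5]=[CH2:8]`. H8-C8 breaks here too, and H8-C11 forms. C8-C5 and C1-C4 rise to double bonds, while C5-C1 and C4-C11 drop to single bonds. C11 ends up saturated, and the vinyl group stays as drawn. So the two paths share the bond that breaks and differ in the carbon that receives H8: a terminal methylene in one case, the carbon bearing the ring in the other.

What would you make of that from the drawing? Here is how a forecaster reasoned from the structures alone. The forecaster expected that the ring and the vinyl group on C11 would get in the way of the incoming hydrogen. It reasoned that a saturated C11 would cost the conjugation between the oxazole ring and the diene. The forecaster thought that C7 would be an open target at the end of the chain. It argued that the one-seven product would keep a conjugated triene on the oxazole ring, and that the transition state should inherit some of that stabilization. The forecaster expected that the one-seven shift would have the lower barrier. It guessed a size for the gap between the two barriers as well.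

Unless something else is named, an energy here is an electronic energy at ωB97M-V/def2-TZVP on geometries from B3LYP-D3(BJ)/def2-SVP in the gas phase and a barrier is counted from the reactant at its lowest located minimum. The blind forecast that the one-seven hydrogen shift to EZ-alkenes path would have the lower barrier holds: the barrier in electronic energy above the reactant at its lowest located minimum at ωB97M-V/def2-TZVP//B3LYP-D3(BJ)/def2-SVP in the gas phase on the one-five hydrogen shift to Z-alkene path, 41.3 kcal/mol, is higher than that on the one-seven hydrogen shift to EZ-alkenes path, 26.8 kcal/mol. As for the size of the gap, the blind forecast of 7.0 kcal/mol for the gap by which the one-seven hydrogen shift to EZ-alkenes path would lie below the other, both barriers taken in electronic energy above the reactant at its lowest located minimum at ωB97M-V/def2-TZVP//B3LYP-D3(BJ)/def2-SVP in the gas phase, came out 7.5 kcal/mol too small.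

What do the two transition states look like? Begin with the bonds to the travelling hydrogen. Charges are IAO charges and bond orders are Wiberg bond orders in the IAO basis, at B3LYP-D3(BJ)/def2-SVP. The calculation places H8 between its two carbons, with 1.37 Å for H8-C7 and 1.38 Å for H8-C8 at the transition state of the one-seven hydrogen shift to EZ-alkenes path. H8-C8 and H8-C7 are about equally far along at the transition state of the one-seven hydrogen shift to EZ-alkenes path. Turn to the other path and you read 1.44 Å for H8-C11 and 1.45 Å for H8-C8 at the transition state of the one-five hydrogen shift to Z-alkene path. Across the pair, the transition state is central in both paths.

So where does this leave the fork? The one-seven hydrogen shift to EZ-alkenes path is favoured over the one-five hydrogen shift to Z-alkene path, of the paths computed. The barrier in electronic energy above the reactant at its lowest located minimum at ωB97M-V/def2-TZVP//B3LYP-D3(BJ)/def2-SVP in the gas phase of the one-five hydrogen shift to Z-alkene path lies 14.5 kcal/mol above that of the one-seven hydrogen shift to EZ-alkenes path.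

Now you can set the two saddle points side by side. Begin with what they share: the two paths are about the same in the charge on H8 and the charge on C8, all at the transition state. Compare each computed product with the reactant, and the reaction energy in electronic energy between the reactant and the product, each at its lowest located minimum at ωB97M-V/def2-TZVP//B3LYP-D3(BJ)/def2-SVP in the gas phase on the one-seven hydrogen shift to EZ-alkenes path, -1.0 kcal/mol, is lower than that on the one-five hydrogen shift to Z-alkene path, 7.4 kcal/mol. Set the paths beside each other once more, and the barrier in electronic energy above the reactant at its lowest located minimum at B3LYP-D3(BJ)/def2-SVP in the gas phase on the one-seven hydrogen shift to EZ-alkenes path, 22.1 kcal/mol, is lower than that on the one-five hydrogen shift to Z-alkene path, 41.5 kcal/mol. One distance does differ between the two saddle points: H8-C8 at the transition state of the one-five hydrogen shift to Z-alkene path, 1.45 Å, is longer than that bond at the transition state of the one-seven hydrogen shift to EZ-alkenes path, 1.38 Å.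

Does the H8-C8 distance at the transition state go along with the barrier here?

In this pair the lower barrier in electronic energy above the reactant at its lowest located minimum at ωB97M-V/def2-TZVP//B3LYP-D3(BJ)/def2-SVP in the gas phase goes with the shorter H8-C8 distance at the transition state.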